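Note to self, reading the groups off the drawing. The substrate `Nc1ccn([C@H]2CS[C@@H]([CH2:8]OC(=O)NCCCO)O2)c(=O)n1` has C8 as a methylene carbon, bonded to the carbamate oxygen on one side and to the ring carbon carrying both sulfur and oxygen on the other. The phthalimide oxyl `O=C1c2ccccc2C(=O)[N:1]1[O:2]` has its radical oxygen O2 on N1, and N1 is flanked by two carbonyl groups. The amino-bearing base on the other ring carbon and the hydroxyl at the far end of the carbamate chain take part in no drawn bond change. On the product side stand `Nc1ccn([C@H]2CS[C@@H]([CH:8]OC(=O)NCCCO)O2)c(=O)n1` and `O=C1c2ccccc2C(=O)[N:1]1[OH:2]`. So C8-H8 breaks and H8-O2 forms, while C8 keeps its other bonds.

The reaction is a hydrogen atom transfer to the phthalimide N-oxyl radical.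

Questions to work through. How stretched is C8-H8 in the transition structure, and how close is H8 to O2 there? What happens to the length of N1-O2, drawn as a single bond on both sides? Do the carbamate oxygen on C8 and the carbonyl groups beside N1 leave any mark on the barrier? How high is that barrier, and where does the step finish?

For comparison, the computation gives C8-H8 at 1.09 Å at the start of the path and H8-O2 at 0.98 Å at the path's end. The saddle point shows lengths of 1.20 Å for H8-O2 and 1.35 Å for C8-H8. For N1-O2, the optimised structures have N1-O2 of length 1.25 Å in the path's first minimum, N1-O2 at 1.33 Å at the saddle point and N1-O2 at 1.36 Å at the product end.

Now the energies: the zero is the two partners' complex, with gas-phase electronic energy. OrbMol v2 (a neural network potential) gave the coordinates and energies. The potential aims to copy ωB97M-V with def2-TZVPD. A small network taught on related steps at the potential's target DFT level corrected each electronic energy. The hydrogen transfer from C8 to O2 costs a 28.9 kcal/mol barrier. For where the step finishes, the computed balance is a reaction energy of 14.6 kcal/mol, from one end of the path to the other, with the products together as one complex. The barrier counts from one conformer and arrangement of the partners, and a lower one may exist. Zero-point energy is left out of the electronic energies, while a hydrogen moves in this step. A hydrogen bond that is not drawn joins the former H8 to a carbonyl oxygen (three bonds from C8) at the end. The drawing leaves out a hydrogen bond from a hydrogen on nitrogen that stays on its atom to a carbonyl oxygen (two bonds from N1), present at the end.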